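Look at what the two paths share before you look at where they part. Both begin from the same two molecules, the azide `COC[N:1]=[N+:3]=[N-:2]` and the alkyne `Clc1ccc([C:6]#[CH:5])cc1`. Read the labels with me. N1 carries the methoxymethyl group, N3 is the middle atom of the azide chain and N2 is its bare end. In the alkyne, C6 carries the chlorophenyl ring and C5 carries the hydrogen. What must happen? Each end of the azide chain takes one alkyne carbon, two new bonds form, and a five-membered ring of three nitrogens and two carbons closes.

Where does the fork lie? It lies in which carbon goes to which nitrogen. One way is the substituted carbon at substituted nitrogen path, `COC[N:1]=[N+:3]=[N-:2].Clc1ccc([C:6]#[CH:5])cc1>>COC[n:1]1[n:3][n:2][cH:5][c:6]1-c1ccc(Cl)cc1`. On it N1-C6 and N2-C5 form, and you arrive at `COC[n:1]1[n:3][n:2][cH:5][c:6]1-c1ccc(Cl)cc1`, with the chlorophenyl ring on the carbon joined to N1. The other way is the substituted carbon at terminal nitrogen path, `COC[N:1]=[N+:3]=[N-:2].Clc1ccc([C:6]#[CH:5])cc1>>COC[n:1]1[n:3][n:2][c:6](-c2ccc(Cl)cc2)[cH:5]1`. On it N1-C5 and N2-C6 form, and you arrive at `COC[n:1]1[cH:5][c:6](-c2ccc(Cl)cc2)[n:2][n:3]1`, with the chlorophenyl ring on the carbon joined to N2.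

That leaves you three questions. How far have the two new bonds come at each transition state? How high is each barrier? And what do the two transition states have in common, and where do they part?

One convention for what comes next: bond orders are Wiberg bond orders in the IAO basis, at B3LYP-D3(BJ)/def2-SVP.

Start with the substituted carbon at substituted nitrogen path. What do the two forming contacts look like at its saddle point? N2-C5 at the transition state of the substituted carbon at substituted nitrogen path, 2.12 Å, is shorter than N1-C6, 2.24 Å. Now put the same question to the substituted carbon at terminal nitrogen path. N2-C6 at the transition state of the substituted carbon at terminal nitrogen path, 2.26 Å, is longer than N1-C5, 2.14 Å. How do the two bonds compare in progress there? At the transition state of the substituted carbon at terminal nitrogen path, N1-C5 and N2-C6 are about equally far along.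

Now for the heights. What follows is electronic energy at ωB97M-V/def2-TZVP on geometries from B3LYP-D3(BJ)/def2-SVP in the gas phase, with each barrier counted from the separated molecules, wherever nothing else is named. How high is each barrier? From the substituted carbon at terminal nitrogen path to the substituted carbon at substituted nitrogen path the barrier in electronic energy above the separated molecules at ωB97M-V/def2-TZVP//B3LYP-D3(BJ)/def2-SVP in the gas phase goes down by 2.0 kcal/mol, from 19.9 kcal/mol to 17.9 kcal/mol. In the calculation, the substituted carbon at substituted nitrogen path is favoured over the substituted carbon at terminal nitrogen path, of the paths computed.

What do the two transition states look like side by side? The two paths are about the same in the mean share of their change in bond order that the two forming bonds have made and the synchronicity, all at the transition state. Where on the path do they stand? The transition state is early in both paths. What differs is the pairing you read off the structures: C6 meets N1 on one path and N2 on the other.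

And the products? The reaction energy in electronic energy between the separate, relaxed molecules of the two sides at ωB97M-V/def2-TZVP//B3LYP-D3(BJ)/def2-SVP in the gas phase on the substituted carbon at terminal nitrogen path, -75.2 kcal/mol, and that on the substituted carbon at substituted nitrogen path, -74.7 kcal/mol, are about the same.

One comparison remains for you to weigh: the barrier in electronic energy above the separated molecules at B3LYP-D3(BJ)/def2-SVP in the gas phase on the substituted carbon at substituted nitrogen path, 12.1 kcal/mol, is lower than that on the substituted carbon at terminal nitrogen path, 14.3 kcal/mol.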